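In `O=C(C(F)(F)F)[C:7]#[N+:9][S-:2].C[C:1](C)=[CH:3]CC#N>>C[C:1]1(C)[S:2][N:9]=[C:7](C(=O)C(F)(F)F)[C@H:3]1CC#N`, the bonds to be made are C7-C3 and S2-C1, and both form in the same step. Nothing is cleaved outright, though C3-C1 drops to a single bond and C7-N9, triple on the left of the arrow, ends up double. The molecule that brings S2 is a nitrile sulfide, a chain of C7, N9 and S2 with a formal positive charge on N9 and a formal negative charge on S2. C7, its carbon end, bears a trifluoroacetyl group: the carbonyl carbon is bonded directly to C7 and carries the trifluoromethyl group. The other molecule is an alkene with its double bond between C1 and C3 and a nitrile at the end of its side chain. C1 bears two methyl groups, and C3 bears one hydrogen and a cyanomethyl group. The product holds one new five-membered ring, made of three carbons, a nitrogen and a sulfur. In that ring S2 links N9 to C1, and neither N9 nor S2 carries a formal charge. C7 now has three neighbours: N9, C3 and the carbonyl carbon. C3 is a stereocentre of drawn configuration.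

This reaction's class has a card (the numbers of one class's reactions, counted together), which rests on 41 reactions of our own computing; each is, as drawn, a 1,3-dipolar cycloaddition of a nitrile sulfide to an alkene; all of them pair a nitrile sulfide with a trisubstituted alkene; each holds 13 to 18 non-hydrogen atoms in all. At ωB97M-V/def2-TZVP//B3LYP-D3(BJ)/def2-SVP in the gas phase, all energies are electronic; a barrier counts from the separated molecules. The card's barriers have a median of 9.8 kcal/mol; eight of ten lie between 6.9 kcal/mol and 12.0 kcal/mol. For a member left out, the estimate by the others' median lies 1.8 kcal/mol from its calculated barrier on the mean; it comes within two kcal/mol for 49% of the members. The card's estimate for this reaction, made without it, comes to 9.8 kcal/mol. Calculated, this reaction's barrier is 5.4 kcal/mol. Among the card's barriers this one lies under the lower end of the span that holds eight of ten. The estimate stands 4.4 kcal/mol too high, which is larger than the 1.8 kcal/mol that the card errs by on the mean. At the saddle point, C7-C3 measures 2.19 Å to 2.26 Å in eight of ten of the card's reactions, 2.21 Å by the card's estimate and 2.20 Å in the calculation; S2-C1 measures 2.79 Å to 3.00 Å in eight of ten of the card's reactions, 2.87 Å by the card's estimate and 3.05 Å in the calculation.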